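The question is how high the barrier of the step `CC(C)C[C:8]([C:5](C)=[O:10])=[C:1]=[O:9].[CH:4]#[CH:3]>>CC(C)C[c:8]1[c:5](C)[o:10][cH:4][cH:3][c:1]1=[O:9]` stands, how long the two forming bonds are at the transition state, and where on the path that state lies.

The forecaster pictured O10, C5, C8 and C1 as a four-atom component and C3 with C4 as a two-atom component. The step drawn here, read from left to right, is a [4+2] cycloaddition of an alpha-oxoketene with an alkyne to a 4H-pyran-4-one. Partner A is `C[C:5](=[O:10])[C:8](=[C:1]=[O:9])CC(C)C`, which bears C1, C5, C8, O9 and O10, and partner B is `[CH:4]#[CH:3]`, which bears C3 and C4.

The structures can be read directly. In partner A, C8 carries an isobutyl group and is joined to both C5 and C1. C5 bears a methyl group and the carbonyl oxygen O10, while C1 is the central ketene carbon and bears O9. Two bonds form, O10-C4 and C1-C3. The product carries a six-membered ring. As drawn, C5-C8 rises to a double bond, while O10-C5 and C8-C1 each drop to a single bond. The triple bond of partner B becomes a double bond in the ring.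

The forecaster judged C1 to be strongly electrophilic. It reasoned that C1 would be the natural point of contact, so C1-C3 should be well advanced at the saddle point. The forecaster thought of O10 as a soft terminus that would close late, and it expected O10-C4 to stay well behind. The forecaster reasoned that an alkyne with no activating substituent would be a poor reaction partner. It expected the reactivity of the four-atom component to make up for this only in part. The forecaster expected the rehybridisation of the two alkyne carbons to be partly paid for on the way up from the complex. It expected the same of the loss of linearity at C1. The forecaster reasoned that one bond would be far along, the other only beginning and the ketene only partly bent. It concluded that the saddle point should sit at a central position on the path.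

For the numbers that answer the question, energies are given in free energy (low modes after Grimme, 1 M) at ωB97M-V/def2-TZVP//B3LYP-D3(BJ)/def2-SVP in the gas phase, unless something else is named, and a barrier is counted from the complex of the two partners. The orbitals of the two partners come next. Partner A has the HOMO of partner A at -6.7 eV at B3LYP-D3(BJ)/def2-SVP and the LUMO of partner A at -1.3 eV at B3LYP-D3(BJ)/def2-SVP. Partner B has the HOMO of partner B at -8.0 eV at B3LYP-D3(BJ)/def2-SVP and the LUMO of partner B at 1.0 eV at B3LYP-D3(BJ)/def2-SVP. The gap from the HOMO of partner A to the LUMO of partner B at B3LYP-D3(BJ)/def2-SVP, 7.7 eV, is larger than the gap from the HOMO of partner B to the LUMO of partner A at B3LYP-D3(BJ)/def2-SVP, 6.6 eV.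

The calculation locates a saddle point with a single imaginary frequency of 474i cm-1. The path has a single stage. This step carries a barrier of 29.3 kcal/mol in free energy (low modes after Grimme, 1 M) above the complex of the two partners at ωB97M-V/def2-TZVP//B3LYP-D3(BJ)/def2-SVP in the gas phase. The blind forecast of 31.0 kcal/mol for the barrier in free energy (low modes after Grimme, 1 M) above the complex of the two partners at ωB97M-V/def2-TZVP//B3LYP-D3(BJ)/def2-SVP in the gas phase was 1.7 kcal/mol too high, which counts as a hit. For the whole step, the computed path arrives at a reaction energy in free energy (low modes after Grimme, 1 M) between the minima at the two ends of the path at ωB97M-V/def2-TZVP//B3LYP-D3(BJ)/def2-SVP in the gas phase that comes to -48.6 kcal/mol.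

Now the geometry of the saddle point, bond by bond. The optimised structure has O10-C4 measuring 2.18 Å at the transition state. The forecast of 2.45 Å for O10-C4 was 0.27 Å too long. At the carbon end of the new ring stands C1-C3 measuring 2.08 Å. The forecast of 2.05 Å for C1-C3 was 0.03 Å too short, which counts as a hit. The finished ring has O10-C4 measuring 1.35 Å at the product end of the path and C1-C3 measuring 1.47 Å.

How far the electrons have moved at that point is the remaining matter. By bond order is meant the Wiberg bond order in the IAO basis, by charge the IAO charge, at B3LYP-D3(BJ)/def2-SVP. The bond order of C1-C3 at the transition state, 0.33, is larger than that of O10-C4, 0.19. Within the chain of partner A, the saddle point shows an O10-C5 bond order of 1.60 at the transition state, a C5-C8 bond order of 1.21 and a C8-C1 bond order of 1.41. The two multiple bonds at the outer ends of the system show a C1-O9 bond order of 1.94 and a C4-C3 bond order of 2.54. O10-C4 stands at 17% of its change in bond order, and C1-C3 stands at 31% of its change in bond order. On average the two forming bonds stand at 24% of their change in bond order. The two forming bonds have a synchronicity of 0.70 at the transition state. Of the stretching of the two forming bonds in the imaginary mode, O10-C4 makes up 29%.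

On the position of the saddle point along the path: the blind forecast that the transition state would be central does not hold: the saddle point is early.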